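The bonds that have to be made and broken can be read off this reaction: `CC(=O)c1ccc([C:3](=[CH2:7])[N-:9][N+:8]#[C:2]C)cc1>>CC(=O)c1ccc([C:3]2=[N:9][N:8]=[C:2](C)[CH2:7]2)cc1`. As drawn, from left to right, this step is a 1,5-electrocyclisation of an N-vinyl nitrile imine.

The one new bond to be made is C2-C7, and nothing on the drawing breaks outright: every other change is a change of bond type between atoms already joined. Start with the reactant. A benzene ring carries an acetyl group at one end and, para to it, an open chain of five atoms: C7, C3, N9, N8 and C2. C3 is the chain atom bonded to the benzene ring. C7 is a methylene end, doubly bonded to C3. C3 is singly bonded to N9, which bears a formal negative charge. N9 is singly bonded to N8, which bears a formal positive charge. N8 is triply bonded to C2, and C2 carries a methyl group. C2 and C7 are the two ends of the chain, and these are the atoms that have to meet.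

Now the changes in the same step. C2-C7 forms. C3-C7 drops to a single bond. N9-C3 rises to a double bond. C2-N8 drops to a double bond. N9-N8 is drawn as a single bond on both sides of the arrow. The acetyl group and the benzene ring keep all their bonds as drawn, and so does the methyl group on C2.

The product holds a new five-membered ring, closed by C2-C7, and it carries no formal charges. C7 is now a ring methylene between C2 and C3. C3 bears the benzene ring and C2 the methyl group, each as a ring carbon doubly bonded to its nitrogen.

In this class one molecule passes through the saddle point; level, geometries and harmonic frequencies: B3LYP-D3(BJ)/def2-SVP; an ideal gas, 298.15 K, 1 atm; barriers count from the reactant at its lowest located minimum. Added here are the changes in zero-point energy and thermal enthalpy and the entropy term, which is minus the temperature times the change in entropy. A correction of +1.3 kcal/mol leads from 17.5 kcal/mol in electronic energy to 18.8 kcal/mol in free energy. The entropy term alone comes to +2.7 kcal/mol: a single molecule keeps its translation and nearly all its rotation on the way to the saddle point. Four in five of 99 counted reactions of the class show a correction from -0.1 kcal/mol to +1.2 kcal/mol, median +0.7 kcal/mol; here it lies over that range. For a further reaction of the class: its electronic barrier plus 0.7 kcal/mol, margin 0.8 kcal/mol: enough in at least four of five counted reactions. Here: 17.5 kcal/mol plus 0.7 kcal/mol makes 18.2 kcal/mol, against 18.8 kcal/mol computed: 0.6 kcal/mol apart, inside the margin; the margin is the longer of that range's two sides from the median, so a reaction beyond the end nearer the median can still lie inside it.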